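A: How high is the barrier for this step?

B: Both geometries and energies were taken from a neural network potential, OrbMol v2. Before any energy, let us read the drawing. `[Pd+:4]<-1<-2(<-[P:3](c3ccccc3[P:6]2(C)C)(C)C)([c:5]2cc3c(c(c2)-c2ccc(cc2)C(=O)O)N[C@H](NS3(=O)=O)CC)<-[CH2:1]=[CH:2]1C(=O)OC>>[Pd+:4]<-1<-2<-3(<-[P:3](C)(C)c4ccccc4[P:6]1(C)C)[C@@H:2](C(OC)=O)[CH2:1][c:5]21[cH]3c2c(c(c1)-c1ccc(cc1)C(O)=O)N[C@@H](CC)NS2(=O)=O`

A: What happens here is the shift of an aryl carbon from cationic palladium to a bound alkene.

B: Palladium carries the aryl ring through C5 and the alkene through C1 and C2. That alkene is a methyl acrylate: C1 is the terminal methylene and C2 bears the methyl ester. The aryl ring bears a carboxyphenyl group and is fused to a ring holding a sulfonyl group, two nitrogens and a carbon with an ethyl group. In the starting complex Pd4 carries bis(dimethylphosphino)benzene. P3 and P6 are its phosphorus atoms.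

A: Which atoms take part?

B: As drawn, C5-C1 forms, Pd4-C1 breaks, C2-C1 drops from a double to a single bond and Pd4-C5 loosens. The new link joins the aryl ring to the terminal methylene, and C2 remains on palladium.

A: What does the drawing leave open about the positions around palladium?

B: On Pd4, C5 lies opposite P3 at the start and C2 opposite P6 at the end, and no rearranged form was examined.

A: And how does the alkene lie before the step?

B: At the start the alkene already lies near the plane of the other ligands, and the cost of turning it from an upright form is not counted.

A: What holds the aryl ring afterwards?

B: At the end the ring that moved is held side-on by Pd4, through C5 and a neighbouring carbon, drawn as two arrows.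

A: Is the complex charged, and is anything paired with it?

B: The whole is a cation with one charge, treated without a counterion.

A: Now the shape at the three points, beginning with the forming bond.

B: C5-C1 runs from 2.65 Å through 2.09 Å at the transition state to 1.52 Å. At the start C2-C1 is 1.36 Å, at the transition state 1.41 Å, at the end 1.52 Å.

A: And the bonds to palladium?

B: Pd4-C5 is 2.07 Å at the start and 2.12 Å at the saddle. Pd4-C1 stands at 2.34 Å at the transition state, against 2.35 Å at the start and 2.74 Å at the end. At the saddle point Pd4-C2 is 2.15 Å, at the end 2.08 Å.

A: The phosphorus atoms?

B: Pd4-P3 is 2.36 Å at the start, 2.30 Å in the transition state and 2.24 Å at the end. Pd4-P6 reads 2.29 Å at the transition state, against 2.25 Å at the start and 2.36 Å at the end.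

A: And the angle at the metal?

B: The angle C5-Pd4-C2 is 106° at the start and 92° in the transition structure.

A: Back to the barrier, then.

B: OrbMol v2 was fitted to ωB97M-V/def2-TZVPD, and a small network taught at that level on similar steps corrected the electronic energies.

A: From which zero do we read?

B: Gas-phase electronic energy is meant, measured from the first minimum, unless noted. The step has a 4.5 kcal/mol barrier in electronic energy. One starting conformer stands behind the barrier. It also carries a free energy barrier of 4.9 kcal/mol at 298 K and one atmosphere (Grimme's treatment of low modes). The correction enters the electronic energy only, and the thermal terms are the potential's own.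

A: And the balance between the two ends?

B: The second minimum sits 24.7 kcal/mol below the first in electronic energy, and in free energy at 298 K, the end minus the start is -22.9 kcal/mol.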